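`[Pd+:2]([c:5]1c(ocn1)-c1cn(c2ccccc12)C)(<-[P:3](c1c(cccc1)-c1ccccc1)(C(C)(C)C)C(C)(C)C)<-[OH:4][B-:6]1([c:1]2ccc(cc2)F)OCCO1`

Start at the metal: Pd2 holds an oxazole ring through C5 and a hydroxy group through O4, and the ring carbon beside C5 carries an indole with a methyl group on its nitrogen. Here is the step: `[Pd+:2]([c:5]1c(ocn1)-c1cn(c2ccccc12)C)(<-[P:3](c1c(cccc1)-c1ccccc1)(C(C)(C)C)C(C)(C)C)<-[OH:4][B-:6]1([c:1]2ccc(cc2)F)OCCO1>>[Pd:2]([c:5]1ncoc1-c1c2ccccc2n(C)c1)(<-[OH:4][B:6]1OCCO1)([c:1]1ccc(cc1)F)<-[P:3](C(C)(C)C)(c1c(cccc1)-c1ccccc1)C(C)(C)C`

Behind the energies and geometries stands OrbMol v2, which is a neural network potential. Pd2 carries biphenylyl di-tert-butylphosphine through P3. Behind O4 sits B6, which holds a glycol ring through its other oxygens and a fluorophenyl group through C1. Which group moves? The fluorophenyl group travels. Pd2-C1 forms and C1-B6 breaks. What happens here is the transmetalation of an aryl boronate to palladium. In the end drawing, Pd2 holds C5, C1, P3 and O4, while B6 keeps O4 and its glycol ring.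

Has C1 reached the metal before the step begins? C1 already touches Pd2 at the start, though the drawing shows no bond between the two. How do the two changing bonds run? Pd2-C1 comes to 2.13 Å at the top, against 2.34 Å at the outset and 2.02 Å at the finish. C1-B6 is 1.64 Å at the outset and 1.96 Å at the top. What happens to the geometry at boron? At the top the sum of the three oxygen-boron-oxygen angles at B6 comes to 340°; it is 325° at the outset and 360° at the finish. And the other bonds on the metal? Pd2-C5 stays at 1.97 Å throughout. Pd2-P3 is 2.33 Å at the outset, 2.39 Å at the top and 2.48 Å at the finish. Pd2-O4 is 2.12 Å at the outset and 2.17 Å at the top. How does the ring through Pd2, O4, B6 and C1 open? The angle C1-Pd2-O4 is 69° at the outset, 78° at the top and 84° at the finish. Which groups face each other across the metal? At the top C1 stands opposite P3, and O4 opposite C5. The potential imitates ωB97M-V with def2-TZVPD.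

Now turn to the energies. Values are gas-phase electronic energy, counted from the starting minimum, where nothing else is named. You climb over a saddle point 7.7 kcal/mol above the start in electronic energy, and the same top gives a barrier of 7.2 kcal/mol in free energy at 298 K, low modes treated after Grimme. The barrier rests on one initial conformer. The step ends 6.2 kcal/mol below its start in electronic energy. The free energy of the step at 298 K comes to -7.4 kcal/mol. You pay 13.9 kcal/mol in electronic energy for the reverse step to go backward. The other steps of the cycle were not calculated.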